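`C[CH:2]=[C:6]=O.CCC(C)=[C:7]=[O:5]`

Two bonds have to be made: C2-C7 forms, joining the end carbon of methylketene to the central carbon of ethylmethylketene, and C6-O5 forms, joining the central carbon of methylketene to the oxygen of ethylmethylketene. Nothing comes off either molecule, but two double bonds give way: C2-C6 drops to a single bond and C7-O5 drops to a single bond. The whole step is drawn as `C[CH:2]=[C:6]=O.CCC(C)=[C:7]=[O:5]>>CC/C(C)=[C:7]1/[C@@H:2](C)[C:6](=O)[O:5]1`.

Take the two starting materials in turn. Methylketene is `C[CH:2]=[C:6]=O`. Its end carbon, C2, carries one methyl group and one hydrogen and is double-bonded to the central carbon, C6. C6 also carries an oxygen of its own, which has no label because its link to C6 is a double bond on both sides of the arrow. Ethylmethylketene is `CCC(C)=[C:7]=[O:5]`. Its central carbon, C7, carries O5 on one side. On the other side, C7 is double-bonded to an end carbon bearing an ethyl group and a methyl group. That end carbon has no label either, and its double bond to C7 is still there in the product.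

The product is `CC/C(C)=[C:7]1/[C@@H:2](C)[C:6](=O)[O:5]1`. It contains a four-membered ring made of three carbons and one oxygen. Going round the ring, the atoms run C7, C2, C6, O5 and back to C7. The methyl group and the hydrogen stay on C2, now a ring carbon and a stereocentre. C6 keeps its unlabelled oxygen as a carbonyl outside the ring, and with O5 beside it, C6 is the carbon of a cyclic ester. C7 holds the double bond outside the ring, so the ethyl and methyl groups end up on the far carbon of that double bond, outside the ring.

As drawn, this reaction is a [2+2] cycloaddition of two ketenes to a 4-alkylidene beta-lactone (the diketene type); a card of that class is counted over 44 such reactions that we have computed ourselves, each with a path that joins its two ends; all of them pair ketene or a monosubstituted ketene with a disubstituted ketene, come from parent structures in which the group on the end carbon of one ketene and the second group, beside methyl, on the end carbon of the other are varied, and have 8 to 10 non-hydrogen atoms in all. At ωB97M-V/def2-TZVP//B3LYP-D3(BJ)/def2-SVP in the gas phase, all energies are electronic; a barrier counts from the separated molecules. The card's barriers have a median of 15.7 kcal/mol; eight of ten lie between 9.5 kcal/mol and 20.2 kcal/mol. With each member left out in turn, the median of the others misses its barrier by 3.5 kcal/mol on the mean and comes within two kcal/mol for 43% of them. The card's estimate for this reaction, made without it, comes to 15.5 kcal/mol. The barrier from the calculation itself is 20.2 kcal/mol. That lies at the upper edge of the span of the card's middle eight tenths. The estimate came out 4.7 kcal/mol too low, a miss larger than the card's mean error of 3.5 kcal/mol. At the saddle point, for C2-C7 eight of ten of the card's reactions have 1.63 Å to 2.05 Å, the card estimates 1.92 Å, and the calculation gives 1.60 Å; for C6-O5 eight of ten of the card's reactions have 2.18 Å to 2.51 Å, the card estimates 2.42 Å, and the calculation gives 2.44 Å. As judged by how far its bonds have changed, the saddle point is central.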